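`C/[N:3]=[N+:5](\C)[N-:4]c1cc(F)cc(F)c1.Cl[C:6]#[CH:8]>>C[N:3]1[N:5](C)[N:4](c2cc(F)cc(F)c2)[CH:8]=[C:6]1Cl`

`C/[N:3]=[N+:5](\C)[N-:4]c1c(F)c(F)c(F)c(F)c1F.Cl[C:6]#[CH:8]>>C[N:3]1[N:5](C)[N:4](c2c(F)c(F)c(F)c(F)c2F)[CH:8]=[C:6]1Cl`

Read from left to right, both reactions drawn here are of one class: each is a 1,3-dipolar cycloaddition of an azimine to an alkyne.

The single change between the two structures is the aryl ring on N4, a 3,5-difluorophenyl group in the 3,5-difluorophenyl member and a pentafluorophenyl group in the pentafluorophenyl member. In the 3,5-difluorophenyl group, two fluorine atoms stand on ring carbons that are each separated by one ring carbon from the carbon bonded to N4, and hydrogen occupies the other three positions. In the pentafluorophenyl group, fluorine occupies all five. N4 is itself a reacting atom, so the changed group sits directly on an atom that forms a new bond, and its fluorine atoms stand out on the ring beyond that atom.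

The rest of the drawing is common to both members. The azimine is a chain of three nitrogens: N3 bears a methyl group and is double-bonded to N5, N5 bears a second methyl group and a positive formal charge, and N4 bears the negative formal charge. The alkyne is chloroacetylene, with chlorine on C6 and hydrogen on C8. Two bonds form, N3-C6 and N4-C8, and none breaks. N3-N5 drops to a single bond, and C6-C8, drawn triple in the alkyne, is drawn double in the product. Each product is a neutral ring of five atoms, N3, N5, N4, C8 and C6, with methyl groups on N3 and N5, the aryl group on N4, chlorine on C6 and hydrogen on C8.

A gap is called only where it is larger than 1.0 kcal/mol; the two barriers have the same kind of zero: the separated molecules; each structure is the one optimised at B3LYP-D3(BJ)/def2-SVP, whatever the level of its energy; all barriers here are electronic energies in the gas phase. At B3LYP-D3(BJ)/def2-SVP, the 3,5-difluorophenyl member has a barrier of 11.5 kcal/mol and the pentafluorophenyl member one of 9.4 kcal/mol; the pentafluorophenyl member's is the lower by 2.1 kcal/mol. The 3,5-difluorophenyl member comes to a barrier of 15.4 kcal/mol at B3LYP-D3(BJ)/def2-TZVP, the pentafluorophenyl member to one of 15.3 kcal/mol; with 0.1 kcal/mol between the two, the barriers are too close to call. The 3,5-difluorophenyl member's barrier moves by +3.9 kcal/mol from B3LYP-D3(BJ)/def2-SVP to B3LYP-D3(BJ)/def2-TZVP, the pentafluorophenyl member's by +5.9 kcal/mol; taken as the pentafluorophenyl member's barrier less the 3,5-difluorophenyl member's, the gap is -2.1 kcal/mol at B3LYP-D3(BJ)/def2-SVP and -0.1 kcal/mol at B3LYP-D3(BJ)/def2-TZVP, a move of 2.0 kcal/mol. Over 532 counted pairs, made of 359 reactions of this class, barriers move by 5.1 kcal/mol in the median, gaps by 0.6 kcal/mol, each taken without its sign; in eight of ten pairs the gap moves by 1.4 kcal/mol at most; where the gap is called at B3LYP-D3(BJ)/def2-SVP, in 355 pairs, the order holds at B3LYP-D3(BJ)/def2-TZVP in 311, turns in none and is too close to call in 44; this pair is one of those counted. Where a further pair of the class comes in, the gap at B3LYP-D3(BJ)/def2-SVP stands for the gap at B3LYP-D3(BJ)/def2-TZVP, give or take 1.4 kcal/mol in eight cases of ten; the barriers themselves move at least twice as far: 5.1 kcal/mol in the median against 0.6 kcal/mol; none of these numbers says how accurate either level is. This pair's gap moves by 2.0 kcal/mol, beyond the allowance of 1.4 kcal/mol; the pentafluorophenyl member has the lower barrier at B3LYP-D3(BJ)/def2-SVP; at B3LYP-D3(BJ)/def2-TZVP the two are too close to call.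

How often such an estimate holds was counted on some computed cases of the class; for further cases it may hold less often.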